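How do these two molecules close a ring, and which new bond gets going first?

Start with the ring of five atoms in which the bonds change, and keep the drawing in front of you: `[CH:6]#[N+:1][O-:9].C/[CH:3]=[N:7]/C>>C[C@@H:3]1[O:9][N:1]=[CH:6][N:7]1C`. As drawn, from left to right, this step is a 1,3-dipolar cycloaddition of a nitrile oxide to an imine. Partner A is `[CH:6]#[N+:1][O-:9]`, which bears N1, C6 and O9, and partner B is `C/[CH:3]=[N:7]/C`, which bears C3 and N7.

Now read the drawing atom by atom. In partner A, C6 carries one hydrogen and a triple bond to N1. N1 bears the positive formal charge and is joined to O9, which bears the negative one. In partner B, C3 carries a methyl group and a hydrogen and has a double bond to N7, which carries the other methyl group. So the chain of partner A has two ends, the pair in partner B has two ends, and joining them gives the ring.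

Two bonds form, C6-N7 and O9-C3. N7-C3 drops to a single bond. C6-N1 is drawn double in the product.

That leaves several open questions. Do the two new bonds grow at one pace, or does one of them go ahead? How far has each come at the transition state? Which partner gives electrons? What does the bending of each partner cost?

Take the geometry to begin with. The saddle point shows lengths of 2.00 Å for C6-N7 and 2.57 Å for O9-C3 at the transition state. For comparison, the closed ring has C6-N7 at 1.38 Å at the product end of the path and O9-C3 at 1.43 Å. As for the sequence, along the path C6-N7 changes before O9-C3. The path runs in two stages through a single transition state, with no minimum between them.

Bond orders let us follow the same change in electrons. The charges are IAO charges and the bond orders are of Wiberg's kind, in the IAO basis, at B3LYP-D3(BJ)/def2-SVP. The calculation finds a bond order of 0.36 for C6-N7 at the transition state and a bond order of 0.14 for O9-C3. C6-N7 has covered 31% of the way to its product bond order, and O9-C3 has covered 14% of the way to its product bond order. Among the bonds already present in the partners, the computed structure has a bond order of 2.12 for C6-N1, a bond order of 1.73 for N7-C3 and a bond order of 1.38 for N1-O9. The two forming bonds have made 23% of their change in bond order on average, and this is an early transition state.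

Next, the direction of electron flow. Partner B has given up 0.14 e of charge at the transition state, and partner A has taken up 0.14 e of charge at the transition state. For the frontier orbitals of the separate partners, the gap from the HOMO of partner B to the LUMO of partner A at B3LYP-D3(BJ)/def2-SVP, 7.1 eV, is smaller than the gap from the HOMO of partner A to the LUMO of partner B at B3LYP-D3(BJ)/def2-SVP, 7.6 eV.

We can now turn to energies. Unless something else is named, an energy here is a free energy (harmonic, 1 M) at ωB97M-V/def2-TZVP on geometries from B3LYP-D3(BJ)/def2-SVP in the gas phase, and a barrier is counted from the complex of the two partners. What does it cost to bend each partner into shape? The electronic distortion energy of partner A at B3LYP-D3(BJ)/def2-SVP in the gas phase, 19.2 kcal/mol, is larger than that of partner B, 1.7 kcal/mol. The 19.2 kcal/mol of electronic energy to distort partner A, the 1.7 kcal/mol of electronic energy to distort partner B and the electronic interaction energy of -11.8 kcal/mol between them add up to the barrier of 9.1 kcal/mol in electronic energy above the separated molecules at B3LYP-D3(BJ)/def2-SVP in the gas phase.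

How high is the climb in free energy from the complex? The calculation arrives at a 19.8 kcal/mol barrier in free energy (harmonic, 1 M) above the complex of the two partners at ωB97M-V/def2-TZVP//B3LYP-D3(BJ)/def2-SVP in the gas phase. And where does the step end? The path closes with a -32.7 kcal/mol reaction energy in free energy (harmonic, 1 M) between the minima at the two ends of the path at ωB97M-V/def2-TZVP//B3LYP-D3(BJ)/def2-SVP in the gas phase.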